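`c1cc([C:6]2(c3ccncc3)[N:3]=[N:4][CH2:9][S:7]2)ccn1`

Look at the ring as drawn, and start with what sits on it. The ring has five members. C6 carries two pyridyl rings and is bonded to S7 and to N3. C9 is a bare methylene, bonded to S7 and to N4. N3 and N4 sit next to each other, joined by a double bond. Here is the step you are going to follow: `c1cc([C:6]2(c3ccncc3)[N:3]=[N:4][CH2:9][S:7]2)ccn1>>c1cc([C-:6](c2ccncc2)[S+:7]=[CH2:9])ccn1.[N:3]#[N:4]`. As drawn, from left to right, this step is a loss of dinitrogen from a 2,5-dihydro-1,3,4-thiadiazole to a reactive thiocarbonyl ylide, which goes on to a thiirane in the Barton-Kellogg olefination. Read the two sides against each other and you see that two bonds break, C9-N4 and N3-C6, and that N3 and N4 leave as dinitrogen.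

What should you make of that before any calculation? The forecaster reasoned that the two pyridyl rings would stabilise developing charge or radical character at C6. It argued that C9 would have only S7 to help it. The forecaster concluded that stretching N3-C6 should cost less than stretching C9-N4. N3-C6 was expected to lengthen first, with C9-N4 giving way afterwards. The forecaster pictured this as two stages passing through a single transition state. It judged that transition state to be central. The forecaster expected the two rings on C6 to lower the barrier somewhat.

Now take the calculation, and fix two conventions as you enter it. Energies are given in electronic energy at B3LYP-D3(BJ)/def2-SVP in the gas phase, unless something else is named, and a barrier is counted from the minimum at the reactant end of the path. By bond order is meant the Wiberg bond order in the IAO basis.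

Where does the transition state lie? The transition state lies at 51% of the stretch of the path in which the bonds change. Look at C9-N4 and N3-C6: 51% into the stretch of the path in which the bonds change, the electronic energy at B3LYP-D3(BJ)/def2-SVP in the gas phase stands at 19.3 kcal/mol above the minimum at the reactant end of the path; C9-N4 is 1.85 Å long (bond order 0.54), N3-C6 is 2.22 Å long (0.34).

How high is the climb? The calculation gives a barrier of 24.7 kcal/mol in electronic energy above the minimum at the reactant end of the path at ωB97M-V/def2-TZVP//B3LYP-D3(BJ)/def2-SVP in the gas phase. Beside it stands a barrier of 19.3 kcal/mol in electronic energy above the minimum at the reactant end of the path at B3LYP-D3(BJ)/def2-SVP in the gas phase. The blind forecast of 27.0 kcal/mol for the barrier in electronic energy above the minimum at the reactant end of the path at B3LYP-D3(BJ)/def2-SVP in the gas phase came out 7.7 kcal/mol too high.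

On the position of the saddle, the blind forecast that the transition state would be central holds: the two breaking bonds have made 56% of their change in bond order at the transition state, on average: by that measure (under 40% early, over 60% late) it is central; where it lies on the way, in per cent of the stretch, is another measure. And the shape of the path? The blind forecast that the path would run in two stages does not hold: the path runs in one stage.

How far along the stretch does each breaking bond reach its midpoint? N3-C6 is half changed at 38% of the stretch of the path in which the bonds change, and C9-N4 is half changed at 53% of that stretch. On the sequence of these two bonds, the blind forecast that N3-C6 would change before C9-N4 along the path has the numbers leaning in its favour: they put N3-C6 ahead, though not by enough on every measure for a firm call.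

Now look once more at C9-N4 and N3-C6: 98% into the stretch of the path in which the bonds change, the electronic energy at B3LYP-D3(BJ)/def2-SVP in the gas phase stands at 3.4 kcal/mol above the minimum at the reactant end of the path; C9-N4 is 2.60 Å long (bond order 0.07), N3-C6 is 2.61 Å long (0.06). At 98% of that stretch the path is not yet at its end: the energy there lies 5.3 kcal/mol above the minimum at the product end of the path. The calculation finds a -1.9 kcal/mol reaction energy in electronic energy between the minima at the two ends of the path at B3LYP-D3(BJ)/def2-SVP in the gas phase.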